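A: Start from the drawing of `[CH2:2]=[CH:1]/[CH:5]=[CH:3]\[C:6](=[O:9])C(C)C`. C6 is the carbonyl carbon; it carries O9, an isopropyl group and the chain carbon C3. C3 and C5 share the inner double bond, and C1 with the methylene end C2 is the vinyl group on C5.

B: And the carbonyl group and the vinyl group stand on the same side of that inner double bond. What has to change to reach `CC(C)C1=CC=CCO1`?

A: C2-O9 forms, which gives a ring of six atoms. C6-O9 drops to a single bond, C3-C6 rises to a double bond, C5-C3 drops to a single bond, C1-C5 rises to a double bond, and C2-C1 drops to a single bond.

B: How high would one place the climb from the drawing alone?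

A: The forecaster pictured a pericyclic ring closure in which no bond would be wholly made or broken at the top. It reasoned that the oxygen lone pair should help the closure along. The forecaster thought the isopropyl group would be an electronic spectator.

B: And the energy of the ring against the open chain?

A: The forecaster reasoned that the lost carbonyl double bond would nearly cancel against the new single bond to oxygen and the enol ether. It expected the alkyl group on the oxygen-bearing alkene carbon to tip the balance slightly toward the ring.

B: Then the convention before any number.

A: Throughout, barriers are counted from the reactant at its lowest located minimum; unless something else is named they are given in electronic energy, in the gas phase, at ωB97M-V/def2-TZVP//B3LYP-D3(BJ)/def2-SVP. For the ring closure the calculation gives a 22.2 kcal/mol barrier in electronic energy above the reactant at its lowest located minimum at ωB97M-V/def2-TZVP//B3LYP-D3(BJ)/def2-SVP in the gas phase.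

B: On that climb, the blind forecast of 23.0 kcal/mol for the barrier in electronic energy above the reactant at its lowest located minimum at ωB97M-V/def2-TZVP//B3LYP-D3(BJ)/def2-SVP in the gas phase came out 0.8 kcal/mol too high, which counts as a hit. Is there another starting point for the count?

A: Yes. Following the path back from the saddle point, one finds a 16.8 kcal/mol barrier in electronic energy above the minimum at the reactant end of the path at ωB97M-V/def2-TZVP//B3LYP-D3(BJ)/def2-SVP in the gas phase.

B: What do other levels say on the same geometries?

A: Keeping the structures of the saddle point and of the minima on both sides as B3LYP-D3(BJ)/def2-SVP gave them, the barrier in electronic energy above the reactant at its lowest located minimum in the gas phase is 21.2 kcal/mol at B3LYP-D3(BJ)/def2-SVP, 20.9 kcal/mol at B3LYP-D3(BJ)/6-31G(d), 23.4 kcal/mol at M06-2X/6-311+G(d,p), 19.8 kcal/mol at PBE0-D3(BJ)/def2-TZVP and 22.2 kcal/mol at ωB97M-V/def2-TZVP.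

B: And each shift against the geometry's own level?

A: Taken one at a time, in electronic energy in the gas phase, the change from B3LYP-D3(BJ)/def2-SVP to B3LYP-D3(BJ)/6-31G(d)//B3LYP-D3(BJ)/def2-SVP moves the barrier, counted from the reactant at its lowest located minimum, by 0.3 kcal/mol, which counts as about the same. Next, in electronic energy in the gas phase, the change from B3LYP-D3(BJ)/def2-SVP to M06-2X/6-311+G(d,p)//B3LYP-D3(BJ)/def2-SVP raises the barrier, counted from the reactant at its lowest located minimum, by 2.2 kcal/mol. For the remaining functional, in electronic energy in the gas phase, the change from B3LYP-D3(BJ)/def2-SVP to PBE0-D3(BJ)/def2-TZVP//B3LYP-D3(BJ)/def2-SVP lowers the barrier, counted from the reactant at its lowest located minimum, by 1.4 kcal/mol.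

B: That leaves the two ends of the step.

A: The ring against the open dienone comes out as a reaction energy of -2.0 kcal/mol in electronic energy between the separate, relaxed molecules of the two sides at ωB97M-V/def2-TZVP//B3LYP-D3(BJ)/def2-SVP in the gas phase.

B: The blind forecast of -3.0 kcal/mol for the reaction energy in electronic energy between the separate, relaxed molecules of the two sides at ωB97M-V/def2-TZVP//B3LYP-D3(BJ)/def2-SVP in the gas phase came out 1.0 kcal/mol too low, which counts as a hit.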